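The bonds that have to be made or changed in `C/[N:3]=[C:6](C)/[C:4](C)=[C:8](\C)N>>C[N:3]1[C:6](C)=[C:4](C)[C:8]1(C)N` are C8-N3, C4-C8, C6-C4 and C6-N3. C8-N3 is the new bond. It joins the two ends of the chain N3, C6, C4, C8, and the product carries a four-membered ring made of those atoms. C6-N3 drops to a single bond, C4-C8 drops to a single bond, and C6-C4 rises to a double bond. Every group stays on its atom: N3, C6 and C4 each keep a methyl group, and C8 keeps its methyl group and its amino group. No atom leaves and no hydrogen moves, so what goes in and what comes out are isomers.

At the saddle point the reacting atoms form a ring of four atoms. That saddle point and the minima on both sides were optimised at B3LYP-D3(BJ)/def2-SVP in the gas phase. The energies at M06-2X/def2-TZVP and ωB97M-V/def2-TZVP are single points on those same geometries.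

Anyone planning around this ring closure has plain questions. How high is the barrier? What number does each level put on it? And where does the ring product stand against the open chain?

Unless something else is named, an energy here is an electronic energy at B3LYP-D3(BJ)/def2-SVP in the gas phase, and a barrier is counted from the minimum at the reactant end of the path. Closing the ring costs a 28.9 kcal/mol barrier in electronic energy above the minimum at the reactant end of the path at B3LYP-D3(BJ)/def2-SVP in the gas phase. Now for the single points. The first of them gives a 32.4 kcal/mol barrier in electronic energy above the minimum at the reactant end of the path at M06-2X/def2-TZVP//B3LYP-D3(BJ)/def2-SVP in the gas phase. The second comes out with a 30.4 kcal/mol barrier in electronic energy above the minimum at the reactant end of the path at ωB97M-V/def2-TZVP//B3LYP-D3(BJ)/def2-SVP in the gas phase.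

Now the ring product against the open chain. The optimised structures have a reaction energy in electronic energy between the minima at the two ends of the path at B3LYP-D3(BJ)/def2-SVP in the gas phase that comes to 13.3 kcal/mol. The first single point puts down a reaction energy in electronic energy between the minima at the two ends of the path at M06-2X/def2-TZVP//B3LYP-D3(BJ)/def2-SVP in the gas phase that comes to 12.1 kcal/mol. The second brings a reaction energy in electronic energy between the minima at the two ends of the path at ωB97M-V/def2-TZVP//B3LYP-D3(BJ)/def2-SVP in the gas phase that comes to 10.6 kcal/mol.

Back to the barrier, with each single point set beside the level of the geometries. For the first single point, in electronic energy in the gas phase, the change from B3LYP-D3(BJ)/def2-SVP to M06-2X/def2-TZVP//B3LYP-D3(BJ)/def2-SVP raises the barrier, counted from the minimum at the reactant end of the path, by 3.5 kcal/mol. For the second, in electronic energy in the gas phase, the change from B3LYP-D3(BJ)/def2-SVP to ωB97M-V/def2-TZVP//B3LYP-D3(BJ)/def2-SVP raises the barrier, counted from the minimum at the reactant end of the path, by 1.5 kcal/mol.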